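`CC/[CH:9]=[CH:8]/C(=[OH+])/[CH:2]=[CH:3]/C`

Start with the groups. C9 carries an ethyl group and C3 a methyl group, and each of these two carbons also carries one hydrogen. C8 and C2 both sit next to a central unlabelled carbon, and that carbon bears the protonated oxygen. So you have two carbon-carbon double bonds, C8-C9 on one side and C3-C2 on the other, flanking one carbon-oxygen double bond. C9 and C3 are the outer carbons of this stretch, joined on the left only through three atoms: C8, the central carbon and C2.

Here is the reaction as drawn: `CC/[CH:9]=[CH:8]/C(=[OH+])/[CH:2]=[CH:3]/C>>CC[C@H:9]1[C@H:3](C)[CH+:2]C(O)=[CH:8]1`.

What changes? One bond forms, C3-C9, so the two outer carbons are bonded directly on the right. The product as drawn has a five-membered ring, and the central carbon of that ring now bears a hydroxyl group. C9 keeps its ethyl group and C3 keeps its methyl group, and both are drawn as stereocentres. C8-C9 drops to a single bond. C3-C2 drops to a single bond as well. C2 is the cationic carbon on the right, and a double bond now joins the central carbon to C8.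

The step drawn here, read from left to right, is a Nazarov cyclisation. The path has a single stage.

Now you can walk along the path. Unless something else is named, an energy here is an electronic energy at B3LYP-D3(BJ)/def2-SVP in the gas phase, and a barrier is counted from the minimum at the reactant end of the path. The charges are IAO charges and the bond orders are of Wiberg's kind, in the IAO basis.

Keep your eye on C3 and C9, the two carbons of the new bond: 3% into the stretch of the path in which the bonds change, the electronic energy at B3LYP-D3(BJ)/def2-SVP in the gas phase stands at 10.3 kcal/mol above the minimum at the reactant end of the path; C3-C9 is 2.67 Å long (bond order 0.08).

Where does the transition state lie? The transition state comes at 68% of the stretch of the path in which the bonds change.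

How far has the bond change come there? Judged by how far the bond change has come at the transition state, 49% (under 40% early, over 60% late), the transition state is central; the per cent of the stretch says where it lies on the way, which is another measure.

And what do C3 and C9 look like at that place? 68% into the stretch of the path in which the bonds change, the electronic energy at B3LYP-D3(BJ)/def2-SVP in the gas phase stands at 23.2 kcal/mol above the minimum at the reactant end of the path; C3-C9 is 1.98 Å long (bond order 0.49).

How high is the saddle point, then? The climb comes out as a 23.2 kcal/mol barrier in electronic energy above the minimum at the reactant end of the path at B3LYP-D3(BJ)/def2-SVP in the gas phase. Beside it stands a 21.4 kcal/mol barrier in electronic energy above the minimum at the reactant end of the path at ωB97M-V/def2-TZVP//B3LYP-D3(BJ)/def2-SVP in the gas phase.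

Now return to C3-C9 on the far side of the saddle point: 99% into the stretch of the path in which the bonds change, the electronic energy at B3LYP-D3(BJ)/def2-SVP in the gas phase stands at 14.5 kcal/mol above the minimum at the reactant end of the path; C3-C9 is 1.58 Å long (bond order 0.92).

The point at 99% of that stretch is not the path's end: its energy stands 2.4 kcal/mol above the minimum at the product end of the path. The calculation gives a 12.1 kcal/mol reaction energy in electronic energy between the minima at the two ends of the path at B3LYP-D3(BJ)/def2-SVP in the gas phase.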